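Notes on one step, read from the drawing: `c12C(N(C(=O)/[CH:6]=[CH:8]/c3ccc(cc3)-c3ccccc3)c2cccc1)=O.[CH:7]1[CH:2]=[CH:3]C[CH:4]=1>>c1c2c(N(C2=O)C([C@H:6]2[C@@H:4]3C[C@@H:3]([CH:2]=[CH:7]3)[C@@H:8]2c2ccc(cc2)-c2ccccc2)=O)ccc1`. The substrate carries the alkene C6-C8. C6 bears a carbonyl group attached to a ring nitrogen. That nitrogen lies in a four-membered ring fused to a benzene ring, and the same ring holds another carbonyl. C8 bears a biphenyl group. The cyclopentadiene has the double bonds C3-C2 and C7-C4, joined through C2-C7, and a methylene links C3 to C4. Two bonds form, C8-C3 and C6-C4. C6-C8 becomes single, as do C3-C2 and C7-C4, and C2-C7 becomes double.

Read left to right, the step is a Diels-Alder reaction.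

The forecaster saw the drawings, the changing bonds, the method and what was asked, and no number. The forecaster reasoned that the four-membered ring would leave the nitrogen lone pair poorly available to the exocyclic carbonyl. The forecaster concluded that this carbonyl should be a stronger acceptor than an ordinary ester or amide. The forecaster expected C8 to be the electrophilic site with the largest orbital coefficient, so C8-C3 should run ahead of C6-C4. The forecaster argued that the biphenyl group on C8 should work against this, and it thought the aryl group would moderate the imbalance. The forecaster pictured a transition state with C8-C3 clearly shorter than C6-C4.

For the barrier the forecaster reasoned from the parent addition of cyclopentadiene to an acrylate-type partner. The aryl group on C8 should raise it by costing conjugation, while the strong acceptor should reduce it. Dispersion attraction between the large aromatic groups and the diene should reduce it further. The forecaster judged that these effects would roughly offset one another.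

Behind the coordinates and energies stands a neural network potential, OrbMol v2. The potential was built to copy ωB97M-V with def2-TZVPD. A small network trained on related steps at the potential's target DFT level corrected geometries and energies alike. The measure is gas-phase electronic energy, from the separated molecules.

The climb comes out as a 12.4 kcal/mol barrier. The blind forecast of 12.0 kcal/mol for the barrier proved 0.4 kcal/mol too low. The step as a whole comes to a reaction energy of -25.5 kcal/mol, between the isolated, relaxed molecules of the two sides. The barrier comes from one initial conformer.

Now the bonds themselves. The charges and the Wiberg bond orders come from GFN2-xTB. The two new bonds show a bond order of 0.36 for C8-C3 in the transition structure and a bond order of 0.28 for C6-C4. The alkene bond stands at a bond order of 1.41 for C6-C8. In the diene ring the calculation gives a bond order of 1.44 for C3-C2, a bond order of 1.47 for C7-C4 and a bond order of 1.40 for C2-C7.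

Next, the lengths. For scale, the new bonds come to a C8-C3 distance of 1.57 Å at the path's product end and a C6-C4 distance of 1.57 Å at the path's end. Set against those, the computed saddle point shows C8-C3 measuring 2.12 Å at the saddle. The guess of 2.10 Å for C8-C3 lay 0.02 Å too short. The bond on the carbonyl side comes in with C6-C4 measuring 2.27 Å at the transition state. The guess of 2.45 Å for C6-C4 lay 0.18 Å too long. The carbonyl group on the alkene lies under the diene (endo), and the other approach is not told here.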